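`CN(C)[C:9](=[S:6])[O:2][CH2:4]/[CH:3]=[CH:8]/c1cccc(F)c1`

Start with the ring of six atoms in which the bonds change, S6, C9, O2, C4, C3 and C8, in the step as drawn: `CN(C)[C:9](=[S:6])[O:2][CH2:4]/[CH:3]=[CH:8]/c1cccc(F)c1>>CN(C)[C:9]([S:6][C@@H:8](c1cccc(F)c1)[CH:3]=[CH2:4])=[O:2]`. As drawn, from left to right, this step is a [3,3] rearrangement of an O-allylic thiono compound to the S-allylic thiolo compound, drawn as one step. Read the two sides against each other. S6-C8 forms and O2-C4 breaks. C9-O2 rises to a double bond and S6-C9 drops to a single bond. C4-C3 rises to a double bond and C3-C8 drops to a single bond. In the calculation, the six atoms lie in a chair at the saddle point.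

What, then, is the barrier of this step? Which kind of energy do you quote, at which level, and in which medium? And how far apart do those choices put the numbers?

Begin by fixing a convention: energies are given in electronic energy at ωB97M-V/def2-TZVP//B3LYP-D3(BJ)/def2-SVP in the gas phase and a barrier is counted from the reactant at its lowest located minimum, unless something else is named. Your starting point is a barrier that comes to 32.6 kcal/mol above the reactant at its lowest located minimum, in electronic energy at ωB97M-V/def2-TZVP//B3LYP-D3(BJ)/def2-SVP in the gas phase.

What happens when you leave the bare electronic energy? Zero-point energy is the vibrational energy that a molecule retains even at absolute zero. Bring it in and you reach a barrier that comes to 30.8 kcal/mol above the reactant at its lowest located minimum, in electronic energy with zero-point energy at ωB97M-V/def2-TZVP//B3LYP-D3(BJ)/def2-SVP in the gas phase. One kind further on stands a barrier that comes to 30.6 kcal/mol above the reactant at its lowest located minimum, in enthalpy at ωB97M-V/def2-TZVP//B3LYP-D3(BJ)/def2-SVP in the gas phase. Go on again and you reach a barrier that comes to 32.0 kcal/mol above the reactant at its lowest located minimum, in free energy (harmonic, 1 atm) at ωB97M-V/def2-TZVP//B3LYP-D3(BJ)/def2-SVP in the gas phase. Treat the low modes another way and you reach a barrier that comes to 31.4 kcal/mol above the reactant at its lowest located minimum, in free energy (low modes after Grimme, 1 atm) at ωB97M-V/def2-TZVP//B3LYP-D3(BJ)/def2-SVP in the gas phase. And the standard state? Here you read a barrier that comes to 32.0 kcal/mol above the reactant at its lowest located minimum, in free energy (harmonic, 1 M) at ωB97M-V/def2-TZVP//B3LYP-D3(BJ)/def2-SVP in the gas phase and a barrier that comes to 31.4 kcal/mol above the reactant at its lowest located minimum, in free energy (low modes after Grimme, 1 M) at ωB97M-V/def2-TZVP//B3LYP-D3(BJ)/def2-SVP in the gas phase.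

Now hold the geometries still and swap the level. What becomes of the number? The barrier in electronic energy above the reactant at its lowest located minimum in the gas phase, always with the saddle point and the minima on both sides as optimised at B3LYP-D3(BJ)/def2-SVP, comes to 26.9 kcal/mol at B3LYP-D3(BJ)/def2-SVP, 30.5 kcal/mol at PBE0-D3(BJ)/def2-SVP, 29.0 kcal/mol at PBE0-D3(BJ)/def2-TZVP, 31.7 kcal/mol at ωB97X-D/6-311+G(d,p) and 32.6 kcal/mol at ωB97M-V/def2-TZVP. Take each one against the level of the geometry itself. Going from B3LYP-D3(BJ)/def2-SVP to PBE0-D3(BJ)/def2-SVP//B3LYP-D3(BJ)/def2-SVP, in electronic energy in the gas phase, raises the barrier, counted from the reactant at its lowest located minimum, by 3.6 kcal/mol. Next, going from B3LYP-D3(BJ)/def2-SVP to PBE0-D3(BJ)/def2-TZVP//B3LYP-D3(BJ)/def2-SVP, in electronic energy in the gas phase, raises the barrier, counted from the reactant at its lowest located minimum, by 2.1 kcal/mol. Then, going from B3LYP-D3(BJ)/def2-SVP to ωB97X-D/6-311+G(d,p)//B3LYP-D3(BJ)/def2-SVP, in electronic energy in the gas phase, raises the barrier, counted from the reactant at its lowest located minimum, by 4.8 kcal/mol.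

What about a solvent around the molecule? Take the polarizable continuum first: going from the gas phase to a conductor-like polarizable continuum model of acetonitrile at B3LYP-D3(BJ)/def2-SVP, in electronic energy, lowers the barrier, counted from the reactant at its lowest located minimum, by 1.8 kcal/mol. The second model of that solvent comes next: going from the gas phase to the SMD (solvation model based on density) continuum model of acetonitrile at B3LYP-D3(BJ)/def2-SVP, in electronic energy, lowers the barrier, counted from the reactant at its lowest located minimum, by 1.2 kcal/mol. Now the other solvent: going from the gas phase to a conductor-like polarizable continuum model of toluene at B3LYP-D3(BJ)/def2-SVP, in electronic energy, moves the barrier, counted from the reactant at its lowest located minimum, by 1.0 kcal/mol: the two values count as about the same. Its second model remains: going from the gas phase to the SMD (solvation model based on density) continuum model of toluene at B3LYP-D3(BJ)/def2-SVP, in electronic energy, moves the barrier, counted from the reactant at its lowest located minimum, by 0.2 kcal/mol: the two values count as about the same.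

Where does the step lead? The path ends with a reaction energy that comes to -5.8 kcal/mol between the minima at the two ends of the path, in electronic energy at B3LYP-D3(BJ)/def2-SVP in the gas phase. The step also has a reaction energy that comes to -8.5 kcal/mol between the minima at the two ends of the path, in electronic energy at ωB97M-V/def2-TZVP//B3LYP-D3(BJ)/def2-SVP in the gas phase.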